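`[C-:3]#[O+:2].C=C(C)[C:7](=C)[NH:6]N`

The bonds to make and break lie among C3, C7 and N6 in this reaction: `[C-:3]#[O+:2].C=C(C)[C:7](=C)[NH:6]N>>C=C(C)[C:7](=C)[C:3](=[O:2])[NH:6]N`. This step is classed by the bonds that change in it: a carbon-carbon bond forms, a carbon-nitrogen bond forms, a carbon-nitrogen bond breaks and a carbon-oxygen triple bond becomes a double bond; the other members are steps that start from two molecules, taken from a public data set and computed anew, that share this pattern. In the steps of one class the same bonds change and the same ones share an atom; the members have at most 10 non-hydrogen atoms. One molecule is carbon monoxide, two atoms joined by a triple bond, with the formal negative charge on C3 and the formal positive charge on O2. The other is a diene carrying a hydrazine chain. C7 is one of the two inner carbons of the diene: it holds a terminal methylene group by a double bond, and a single bond links it to the other inner carbon, which bears a methyl group and a second terminal methylene group. The third neighbour of C7 is N6, which carries one hydrogen and a terminal amino nitrogen. C3 has O2 as its one neighbour in carbon monoxide. N6-C7 breaks. C3-C7 forms, and N6-C3 forms at the same carbon. At the saddle point three of the four labelled atoms, C3, C7 and N6, form a ring, and O2 lies outside it. The product is an acyl hydrazide: C3 is now a carbonyl carbon, doubly bonded to O2 and singly bonded to C7 and to N6. In this class two molecules meet at the saddle point; its barriers here are measured from the separated molecules, at B3LYP-D3(BJ)/def2-SVP, on that level's own geometries and harmonic frequencies, each gas ideal at 1 atm, 298.15 K. From electronic to Gibbs free energy a barrier adds three changes: zero-point energy, thermal enthalpy, and entropy times minus the temperature. For this step the calculation gives 75.0 kcal/mol in electronic energy and 83.8 kcal/mol in free energy: its correction is +8.8 kcal/mol. Two molecules become one unit at the saddle point, so free motion turns into vibration: the entropy term alone comes to +10.3 kcal/mol. 66 steps of the class are counted: their median correction is +10.5 kcal/mol, and four of five run from +9.5 kcal/mol to +11.4 kcal/mol; this step's correction lies under that range. On a further step of the class add 10.5 kcal/mol to the electronic barrier and keep a margin of 1.0 kcal/mol: that held in at least four of five counted steps. 75.0 kcal/mol plus 10.5 kcal/mol makes 85.5 kcal/mol; computed: 83.8 kcal/mol; the gap, 1.7 kcal/mol, lies outside the margin. B3LYP-D3(BJ)/def2-SVP puts this step's electronic barrier too low: on the same geometries ωB97M-V/def2-TZVP gives 82.9 kcal/mol.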